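`c1cc([C@@H:3]2[CH:2]=[CH:7][CH2:9][N:8]=[N:5]2)ccn1`

Notes to self, straight from the drawing. C3 carries a pyridyl group, joined through the ring carbon opposite the ring nitrogen, plus one hydrogen, and it is a stereocentre; C9 is a plain methylene with two hydrogens; N5 and N8 carry no substituent at all. Reaction as drawn: `c1cc([C@@H:3]2[CH:2]=[CH:7][CH2:9][N:8]=[N:5]2)ccn1>>c1cc(/[CH:3]=[CH:2]\[CH:7]=[CH2:9])ccn1.[N:5]#[N:8]`. As drawn, from left to right, this step is a retro-Diels-Alder loss of dinitrogen from a 3,6-dihydropyridazine to a diene. The reactant is a six-membered ring, walked as C3, C2, C7, C9, N8, N5 and back to C3, with a carbon-carbon double bond at C2-C7 and a nitrogen-nitrogen double bond at N8-N5. Two bonds break: C3-N5 and C9-N8. N5 and N8 leave as dinitrogen, and N8-N5 ends as its triple bond. C3-C2 rises to a double bond, C7-C9 rises to a double bond, and C2-C7 drops to a single bond. The product is an open chain of C3, C2, C7 and C9: a diene with the pyridyl group at the C3 end and a methylene end at C9. Across C3-C2 the pyridyl group and C7 stand cis as drawn, and the stereocentre at C3 is gone. A barrier is counted from the reactant at its lowest located minimum; the level is B3LYP-D3(BJ)/def2-SVP throughout, and the kind of energy is electronic; the geometries are those optimised in the gas phase, and a solvent model enters by single-point energies on them. For this step the calculation gives a barrier of 8.4 kcal/mol in the gas phase and of 9.6 kcal/mol in a conductor-like polarizable continuum model of toluene: a change of +1.2 kcal/mol. Among the steps counted for the class, 345 in all, the barrier shifts by a median of +1.0 kcal/mol, in eight of ten steps by +0.5 kcal/mol to +1.2 kcal/mol; this step, itself counted, lies at the upper edge of that span. If a further step of this class is in question, add 1.0 kcal/mol to the value in the gas phase, and the result estimates that step's barrier in the conductor-like model of toluene, plus or minus 0.5 kcal/mol (so far does the span reach from its median); no error of a continuum model is in that margin, only the spread of the shift. On the present step 8.4 kcal/mol plus 1.0 kcal/mol comes out at 9.4 kcal/mol, beside 9.6 kcal/mol computed in the conductor-like model of toluene, a distance of 0.2 kcal/mol, inside the margin; had nothing been added, 1.2 kcal/mol would lie between the two.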